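`C[Si:6](C)(C)[N:5](c1cc(F)cc(F)c1)[CH:1]=[O:3]`

Let us start with what sits around the reacting atoms. N5 carries three groups: a trimethylsilyl group through Si6, a formyl group through C1, and a phenyl ring with fluorines at both meta positions. C1 holds O3 by a double bond and bears one hydrogen.

Here is the step on our board: `C[Si:6](C)(C)[N:5](c1cc(F)cc(F)c1)[CH:1]=[O:3]>>C[Si:6](C)(C)[O:3]/[CH:1]=[N:5]/c1cc(F)cc(F)c1`.

As drawn, from left to right, this step is a 1,3-shift of a silyl group from nitrogen to oxygen.

On the right, Si6 sits on O3 and the aryl ring stays on N5. As drawn, Si6-N5 breaks and Si6-O3 forms. N5-C1 rises to a double bond, and C1-O3 drops to a single bond.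

What could we say from the drawing alone? The forecaster pictured silicon bonded to N5 and O3 at once, in one concerted shift. It reasoned that silicon would tolerate that geometry far better than carbon. The forecaster argued that partial loss of the amide conjugation would still leave a barrier to cross. It expected the difluorophenyl ring to make Si6-N5 easier to break and so to ease the barrier somewhat. For the overall balance, the forecaster reasoned that the preference of silicon for oxygen would push toward the product, and that losing the carbon-oxygen double bond would pull the other way. It expected these two to nearly cancel, with the electron-poor ring tipping the step mildly downhill.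

Now we need energies, and first we fix how we count them. The level is ωB97M-V/def2-TZVP//B3LYP-D3(BJ)/def2-SVP in the gas phase and the energies are given in electronic energy, unless something else is named; a barrier is counted from the reactant at its lowest located minimum.

How high is the saddle point? The calculation finds an 18.2 kcal/mol barrier in electronic energy above the reactant at its lowest located minimum at ωB97M-V/def2-TZVP//B3LYP-D3(BJ)/def2-SVP in the gas phase.

The blind forecast of 22.0 kcal/mol for the barrier in electronic energy above the reactant at its lowest located minimum at ωB97M-V/def2-TZVP//B3LYP-D3(BJ)/def2-SVP in the gas phase came out 3.8 kcal/mol too high.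

Let us walk through the kinds of energy, one at a time. With zero-point energy we reach a 17.9 kcal/mol barrier in electronic energy with zero-point energy above the reactant at its lowest located minimum at ωB97M-V/def2-TZVP//B3LYP-D3(BJ)/def2-SVP in the gas phase. Next on the board comes a 17.4 kcal/mol barrier in enthalpy above the reactant at its lowest located minimum at ωB97M-V/def2-TZVP//B3LYP-D3(BJ)/def2-SVP in the gas phase. The free energy then gives an 18.5 kcal/mol barrier in free energy (harmonic, 1 atm) above the reactant at its lowest located minimum at ωB97M-V/def2-TZVP//B3LYP-D3(BJ)/def2-SVP in the gas phase. Treating the low modes separately, we write down an 18.4 kcal/mol barrier in free energy (low modes after Grimme, 1 atm) above the reactant at its lowest located minimum at ωB97M-V/def2-TZVP//B3LYP-D3(BJ)/def2-SVP in the gas phase.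

The standard state of a free energy names the pressure or concentration at which every species is counted: a gas at a fixed pressure, a dissolved species at a fixed concentration.

On the concentration scale we have an 18.5 kcal/mol barrier in free energy (harmonic, 1 M) above the reactant at its lowest located minimum at ωB97M-V/def2-TZVP//B3LYP-D3(BJ)/def2-SVP in the gas phase. With the low modes treated as before, we note an 18.4 kcal/mol barrier in free energy (low modes after Grimme, 1 M) above the reactant at its lowest located minimum at ωB97M-V/def2-TZVP//B3LYP-D3(BJ)/def2-SVP in the gas phase.

Where does the step lead?

The path ends with a reaction energy of -0.4 kcal/mol in electronic energy between the minima at the two ends of the path at ωB97M-V/def2-TZVP//B3LYP-D3(BJ)/def2-SVP in the gas phase.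

The smaller basis gives a reaction energy of 1.5 kcal/mol in electronic energy between the minima at the two ends of the path at B3LYP-D3(BJ)/def2-SVP in the gas phase.

The calculation adds a reaction energy of -0.3 kcal/mol in electronic energy between the separate, relaxed molecules of the two sides at ωB97M-V/def2-TZVP//B3LYP-D3(BJ)/def2-SVP in the gas phase.

For the balance between the two sides, the blind forecast of -3.0 kcal/mol for the reaction energy in electronic energy between the separate, relaxed molecules of the two sides at ωB97M-V/def2-TZVP//B3LYP-D3(BJ)/def2-SVP in the gas phase came out 2.7 kcal/mol too low.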